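`FC(F)C[C:3]#[CH:1].C[BH:8]C`

The bonds to follow are C3-B8, C1-H8 and B8-H8, in `FC(F)C[C:3]#[CH:1].C[BH:8]C>>C[B:8](C)[C:3](CC(F)F)=[CH2:1]`. As drawn, from left to right, this step is a hydroboration of an alkyne by a free monomeric borane, boron and hydrogen adding to one side over four centres. The left side holds two molecules. One is the terminal alkyne `[CH:1]#[C:3]CC(F)F`, a four-carbon chain whose triple bond joins C1, the end carbon with its one hydrogen, to C3, which carries a methylene group leading on to a difluoromethyl group. The other is dimethylborane `C[BH:8]C`, in which B8 bears two methyl groups and H8. The right side holds one molecule, the alkenylborane `[CH2:1]=[C:3](CC(F)F)[B:8](C)C`. Two bonds form: C3-B8 joins boron to the alkyne carbon that carries the chain, and C1-H8 gives the end carbon a second hydrogen, making it a methylene end. One bond breaks: B8-H8 is lost. C3-C1 drops from a triple to a double bond. As drawn, boron and H8 stand on different carbons of that double bond. Energies, geometries and harmonic frequencies alike come from B3LYP-D3(BJ)/def2-SVP, gas phase; the class is one in which two molecules become one; the two reaction energies told here are taken between the separate, relaxed molecules of the two sides, as the product side's energy less the reactant side's; free energies are for ideal gases at 298.15 K, each species at 1 atm. This step has an electronic reaction energy of -54.6 kcal/mol; in free energy it stands at -38.4 kcal/mol: a correction of +16.2 kcal/mol. +12.4 kcal/mol is the entropy term by itself: two freely moving molecules have become one, which trades translation and rotation for vibration; zero-point energy and thermal enthalpy make up the other +3.8 kcal/mol of the correction. Over 22,021 computed steps of every class in which two molecules become one (up to 28 non-hydrogen atoms), the corrections have their median at +18.1 kcal/mol; +16.1 kcal/mol to +19.7 kcal/mol holds four in five; so a step of no known class is estimated by its electronic reaction energy plus 18.1 kcal/mol, with 2.0 kcal/mol as the margin. The margin is too narrow for some kinds of joining, though, whose correction is only about 15 kcal/mol. Within the class, over 104 counted steps, the correction has its median at +15.4 kcal/mol; +13.8 kcal/mol to +16.6 kcal/mol holds four of five; this step lies inside that range. For a further step of the class: add 15.4 kcal/mol to its electronic reaction energy to obtain the one in free energy; margin 1.6 kcal/mol (how far that range reaches from its median); such a margin covers the correction alone and says nothing of how accurate either reaction energy is. Here the rule by the count of molecules yields -36.5 kcal/mol and the calculation -38.4 kcal/mol: a gap of 1.9 kcal/mol, inside that rule's margin of 2.0 kcal/mol. With the class's median instead, -54.6 kcal/mol plus 15.4 kcal/mol makes -39.2 kcal/mol, 0.8 kcal/mol away from the computed -38.4 kcal/mol, inside the class's margin of 1.6 kcal/mol; here the class's rule comes nearer.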